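`CS[C:1]1=[CH:5][C@@:9]2(F)[C:10](=O)[O:3][C@@H:4]1[CH:6]=[CH:2]2>>O=[C:10]=[O:3].CS[c:1]1[cH:4][cH:6][cH:2][c:9](F)[cH:5]1`

`O=[C:10]1[O:3][C@@H:4]2[CH:6]=[CH:2][C@@:9]1(F)[CH:5]=[CH:1]2>>O=[C:10]=[O:3].F[c:9]1[cH:2][cH:6][cH:4][cH:1][cH:5]1`

Read from left to right, both reactions drawn here are of one class: each is a retro-Diels-Alder loss of carbon dioxide from the bicyclic adduct of a 2-pyrone and an alkyne.

The methylthio member and the hydrogen member share one skeleton and one set of labels. Two bridgehead carbons, C9 and C4, are linked by three bridges: the lactone bridge through C10 and O3, and two carbon bridges, C2-C6 and C5-C1, each drawn with a double bond. C9 carries the fluorine and is bonded to the carbonyl carbon C10; C4 carries a hydrogen and is bonded to the ring oxygen O3. In both members two bonds break, C9-C10 and C4-O3, and none is drawn as forming. O3-C10 rises to a double bond, and these two atoms leave with the carbonyl oxygen as carbon dioxide. The six carbons that remain, C1, C4, C6, C2, C9 and C5, make up a benzene ring. The one group that is changed stands on C1: a methylthio group in the methylthio member, a hydrogen in the hydrogen member. C1 is an end of neither breaking bond; it is bonded directly to C4, which loses its bond to O3. The methylthio member gives a benzene ring with fluorine on C9 and the methylthio group on C1, C5 lying between them; the hydrogen member gives fluorobenzene.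

Either member's barrier starts from the reactant at its lowest located minimum; both kinds of energy are computed on one set of geometries, optimised at B3LYP-D3(BJ)/def2-SVP, with the harmonic frequencies from there; the barriers are given at B3LYP-D3(BJ)/def2-SVP, in the gas phase, all of them; which barrier is the lower is said only for gaps over 1.0 kcal/mol; zero-point-corrected means that the zero-point energy of the harmonic vibrations is added to the electronic energy. The methylthio member's barrier stands at 15.7 kcal/mol and the hydrogen member's at 13.1 kcal/mol in electronic energy: the two lie 2.6 kcal/mol apart, and the hydrogen member has the lower barrier. In the zero-point-corrected energy the calculation gives 14.0 kcal/mol for the methylthio member and 11.6 kcal/mol for the hydrogen member; the gap is 2.4 kcal/mol, and the lower barrier is the hydrogen member's. With the change of the kind of energy the methylthio member's barrier moves by -1.7 kcal/mol and the hydrogen member's by -1.5 kcal/mol; taken as the hydrogen member's barrier less the methylthio member's, the gap is -2.6 kcal/mol in electronic energy and -2.4 kcal/mol in the zero-point-corrected energy, a move of 0.2 kcal/mol. For the 329 pairs counted in this class, which 247 reactions make up, the same change of the kind of energy moves a barrier by 1.7 kcal/mol in the median and a pair's gap by 0.1 kcal/mol, sizes without sign; eight of ten gaps move by 0.2 kcal/mol or less; 129 of the pairs have a gap that is called in electronic energy: in the zero-point-corrected energy the order is kept in 123 of these, turned round in none and too close to call in 6; the class's count takes in this pair too. For a further pair of this class, the gap in electronic energy stands for the gap in the zero-point-corrected energy, give or take 0.2 kcal/mol in eight cases of ten; against a gap's 0.1 kcal/mol, a barrier's own median move is 1.7 kcal/mol: twice as much or more; what is counted is what the change of the kind of energy does to a pair's gap, not the error of the harmonic treatment. Worked on this pair: a move of 0.2 kcal/mol, within the allowance of 0.2 kcal/mol; and the order stands: the lower barrier is the hydrogen member's in electronic energy and in the zero-point-corrected energy.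

How often such an estimate holds was counted on some computed cases of the class; for further cases it may hold less often.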